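Which bonds change in the step `C[C@@H:9](C1CCCC1)[C:3](=O)[CH:6]=[N+:2]=[N-:4]>>C[C@@H:9](C1CCCC1)[CH:6]=[C:3]=O.[N:2]#[N:4]`, and what barrier does the calculation give for it?

One bond has to be made, C9-C6, and two have to be broken, C9-C3 and C6-N2; besides these, C3-C6 rises to a double bond and N2-N4 rises to a triple bond. The left side shows why these are the bonds to name. The diazoketone `C[C@H:9]([C:3](=O)[CH:6]=[N+:2]=[N-:4])C1CCCC1` has a carbonyl group at C3, with C6 on one side and C9 on the other. C6 is a diazo carbon with one hydrogen, joined to N2, and N2 is joined to N4; as drawn, N2 bears the positive formal charge and N4 the negative one. C9 is a stereocentre with a hydrogen, a methyl group and a cyclopentyl ring, and its fourth bond goes to C3.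

On the right side, that fourth bond of C9 goes to C6. The group on C9 has moved one carbon along the chain, from the carbonyl carbon C3 to the former diazo carbon C6. N2 and N4 leave as `[N:2]#[N:4]`. At C6, C9 takes the place of N2, and C6 keeps its hydrogen. At C3 nothing takes the place of C9, so C3 ends with two neighbours, C6 and oxygen, and a double bond to each. This is the ketene `C[C@H:9]([CH:6]=[C:3]=O)C1CCCC1`. Neither product bears a formal charge. As drawn, C9 keeps its arrangement of groups, with C6 standing where C3 stood. The methyl group and the cyclopentyl ring stay on C9 throughout, and no bond within them changes. All five bond changes belong to the same step, with one saddle point between the diazoketone and the two products.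

How high does that saddle point stand?

No structure was relaxed in a solvent: each number there rests on single points at the gas-phase geometries and is set against the gas phase; energies are electronic, at B3LYP-D3(BJ)/def2-SVP, the barrier counted from the minimum at the reactant end of the path; 0.5 kcal/mol or less counts as about the same. The calculation arrives at a barrier of 42.0 kcal/mol in the gas phase for this rearrangement. For acetonitrile, the conductor-like model lowers the barrier by 0.5 kcal/mol; SMD lowers it by 0.2 kcal/mol: both count as about the same as in the gas phase. For toluene, the conductor-like model lowers the barrier by 0.3 kcal/mol; SMD raises it by 0.6 kcal/mol: the first counts as about the same as in the gas phase. Between the two solvents in the conductor-like model the barrier differs by 0.2 kcal/mol, which counts as about the same. By charge is meant the IAO charge. The labelled atoms are the stereocentre C9, the carbonyl carbon C3, the diazo carbon C6 and the nitrogens N2 and N4, and at them C9-C6 forms, C9-C3 and C6-N2 break, C3-C6 rises to a double bond and N2-N4 rises to a triple bond. Signs aside, the labelled atoms bear 0.37 e less charge at the transition state than at the reactant end of the path. Take 100 steps computed alike whose labelled atoms bear over 0.10 e less charge, signs aside, at the transition state: acetonitrile in the conductor-like model lowers the barrier in 31 of them, leaves it about the same in 35 and raises it in 34; this step is among the 35 with about the same barrier; in SMD acetonitrile leaves this step's barrier about the same. On the same geometries the more reliable ωB97M-V/def2-TZVP gives this step a gas-phase barrier of 33.7 kcal/mol.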